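On seeing `[O:4]=[CH:7]c1ccon1` and `[OH:4][C+:7]=C1C=CO[N-]1` side by side, the forecaster thought of a hydrogen that moves from a carbon to the oxygen next to it. The drawn structures show this much to anyone. H7 sits on the formyl carbon C7 of the reactant, and C7 is joined to O4 and to a carbon of the five-membered ring. In the product the former H7 sits on O4. C7-H7 breaks and O4-H7 forms, and the three reacting atoms make a ring of three at the transition state. The ring with its oxygen and nitrogen atoms keeps all of its bonds, while the product is drawn with a positive formal charge on C7 and a negative one on the ring nitrogen.

The forecaster reasoned that a shift of this kind through a three-membered arrangement should be costly. It reasoned that the attached ring could feed the vacant orbital emerging at C7, and that the ring nitrogen could take up charge. The forecaster concluded that the barrier should lie somewhat below the value it assumed for a plain aldehyde. The forecaster judged the product to stand high above the reactant, and it expected a late transition state for that reason. The breaking bond to carbon was expected to be considerably stretched, and the new bond to oxygen was expected to be already fairly short.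

The geometry comes before the energy. The calculation gives C7-H7 at 1.12 Å at the reactant end of the path, and for the new bond O4-H7 at 0.97 Å at the product end of the path. Between these ends the saddle point shows lengths of 1.18 Å for O4-H7 and 1.26 Å for C7-H7 at the transition state. It carries a single imaginary frequency of 2029i cm-1, and of the stretching of the two forming and breaking bonds in the imaginary mode, O4-H7 makes up 68%. Along the whole way, the path has a single stage.

How far the bonds have changed there is a question of bond orders; the bond orders are of Wiberg's kind, in the IAO basis and the charges are IAO charges, at B3LYP-D3(BJ)/def2-SVP. The calculation gives a bond order of 0.49 for C7-H7 at the transition state and a bond order of 0.35 for O4-H7. The carbon-oxygen bond of the formyl group shows a bond order of 1.71 for O4-C7. In terms of progress, on average the two forming and breaking bonds stand at 41% of their change in bond order, and the calculation adds a synchronicity of 0.90 at the transition state. The charges tell what the moving hydrogen carries. The calculation finds 0.11 e on H7 at the reactant end of the path and 0.25 e on C7. At the saddle point it finds 0.38 e on H7 at the transition state and 0.01 e on C7.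

What remains is the height of the saddle point, and a convention is needed for that: what follows is electronic energy at ωB97M-V/def2-TZVP on geometries from B3LYP-D3(BJ)/def2-SVP in the gas phase wherever nothing else is named, with each barrier counted from the minimum at the reactant end of the path. The calculation gives a barrier of 84.0 kcal/mol in electronic energy above the minimum at the reactant end of the path at ωB97M-V/def2-TZVP//B3LYP-D3(BJ)/def2-SVP in the gas phase. For the step as a whole it gives a reaction energy of 50.0 kcal/mol in electronic energy between the minima at the two ends of the path at ωB97M-V/def2-TZVP//B3LYP-D3(BJ)/def2-SVP in the gas phase.

The guesses can now be taken one at a time. On the energy, the blind forecast of 74.0 kcal/mol for the barrier in electronic energy above the minimum at the reactant end of the path at ωB97M-V/def2-TZVP//B3LYP-D3(BJ)/def2-SVP in the gas phase came out 10.0 kcal/mol too low. On the forming bond, the blind forecast of 1.30 Å for O4-H7 at the transition state came out 0.12 Å too long, which counts as a hit. On the breaking bond, the forecast of 1.25 Å for C7-H7 came out 0.01 Å too short, which counts as a hit. On the place of the saddle point along the path, the blind forecast that the transition state would be late does not hold: the saddle point is central.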